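The question is how high the barrier of the step `COC(=O)[c:3]1c(=O)o[cH:2][cH:7][cH:8]1.C=CC[CH:6]=[CH2:9]>>C=CC[C@@H:6]1[C@@:3]2(C(=O)OC)C(=O)O[C@H:2]([CH:7]=[CH:8]2)[CH2:9]1` lies, how long the two forming bonds are at the transition state, and where on the path that state stands.

The forecaster thought that the two carbonyl groups on C3 would leave the ring electron-poor and the plain alkene the electron-rich partner. The step drawn here, read from left to right, is a Diels-Alder reaction of a 2-pyrone with an alkene. Partner A is `COC(=O)[c:3]1[cH:8][cH:7][cH:2]oc1=O`, which bears C2, C3, C7 and C8, and partner B is `C=CC[CH:6]=[CH2:9]`, which bears C6 and C9. The drawn ring of partner A has six atoms, five carbons and one oxygen. On the drawing, C3 carries the ester group and stands next to the lactone carbonyl, C2 is bound to the ring oxygen, and C8 and C7 lie between them. Partner B has a second double bond beyond a methylene group, and the drawing leaves that one as it is. C3-C6 and C2-C9 are the new bonds. C6-C9 drops to a single bond and C8-C7 gains double-bond character.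

The forecaster reasoned that C2 would be the electrophilic end of the diene. It reasoned that the unsubstituted terminal carbon C9 would be the nucleophilic end of the alkene. The C2-C9 pair should therefore be the closer of the two at the transition state. The forecaster reasoned that C3-C6 would stay the longer contact because a quaternary centre would arise at C3 and the allyl chain would stand on C6. The orbital matching at that pair should also be weaker.

For the height of the barrier, the forecaster argued that three things would push it up: an alkene with no activating group, a pyrone that would give up part of its ring delocalization, and the new quaternary centre. The two acceptor groups should help somewhat by lowering the acceptor orbital of the diene. The transition state should stand in the middle of the path, with one bond advanced and the other still long.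

Now the geometry. The optimised transition state has a C3-C6 distance of 2.43 Å at the transition state. The forecast of 2.50 Å for C3-C6 came out 0.07 Å too long, which counts as a hit. For the other new bond the same structure has a C2-C9 distance of 2.04 Å. The forecast of 2.15 Å for C2-C9 came out 0.11 Å too long, which counts as a hit. The path ends with a C3-C6 distance of 1.58 Å at the product end of the path and a C2-C9 distance of 1.54 Å.

The energies come next, and energies are given in electronic energy at PBE0-D3(BJ)/def2-SVP//B3LYP-D3(BJ)/def2-SVP in the gas phase, unless something else is named, and a barrier is counted from the separated molecules. For the climb to the saddle point, the calculation first offers a barrier of 12.6 kcal/mol in electronic energy above the separated molecules at B3LYP-D3(BJ)/def2-SVP in the gas phase. The main figure is a barrier of 10.2 kcal/mol in electronic energy above the separated molecules at PBE0-D3(BJ)/def2-SVP//B3LYP-D3(BJ)/def2-SVP in the gas phase. The blind forecast of 22.0 kcal/mol for the barrier in electronic energy above the separated molecules at PBE0-D3(BJ)/def2-SVP//B3LYP-D3(BJ)/def2-SVP in the gas phase came out 11.8 kcal/mol too high.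

Now the parts of the climb. The 23.4 kcal/mol of electronic energy to distort partner A, the 13.1 kcal/mol of electronic energy to distort partner B and the electronic interaction energy of -23.9 kcal/mol between them add up to the barrier of 12.6 kcal/mol in electronic energy above the separated molecules at B3LYP-D3(BJ)/def2-SVP in the gas phase. For the full step there is a reaction energy in electronic energy between the separate, relaxed molecules of the two sides at PBE0-D3(BJ)/def2-SVP//B3LYP-D3(BJ)/def2-SVP in the gas phase that comes to -38.4 kcal/mol.

The frontier orbitals are the next thing to read. The calculation places the HOMO of partner B at -7.0 eV at B3LYP-D3(BJ)/def2-SVP and the LUMO of partner A at -2.5 eV at B3LYP-D3(BJ)/def2-SVP. The gap from the HOMO of partner B to the LUMO of partner A at B3LYP-D3(BJ)/def2-SVP, 4.6 eV, is smaller than the gap from the HOMO of partner A to the LUMO of partner B at B3LYP-D3(BJ)/def2-SVP, 6.8 eV.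

Turning to charge and bond order, the charges are IAO charges and the bond orders are of Wiberg's kind, in the IAO basis, at B3LYP-D3(BJ)/def2-SVP. At the saddle point, partner A has taken up 0.12 e of charge at the transition state, and partner B has given up 0.12 e of charge at the transition state. The forming bonds appear as C3-C6 with a bond order of 0.28 at the transition state and C2-C9 with a bond order of 0.47. Inside the ring stand C8-C7 with a bond order of 1.51 and C3-C8 with a bond order of 1.33.

Where on the path does the transition state stand? C3-C6 stands at 30% of its change in bond order, and C2-C9 stands at 48% of its change in bond order. The two forming bonds have made 39% of their change in bond order on average. The blind forecast that the transition state would be central does not hold: the saddle point is early.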